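`CC[N+:8]([BH-:9](C)C)=[C:1](C)C>>CC[N:8]([B:9](C)C)[CH:1](C)C`

`COC[N+:8]([BH-:9](C)C)=[C:1](C)C>>COC[N:8]([B:9](C)C)[CH:1](C)C`

The pair shown is made of two reactions of a single class: from left to right as drawn, a hydride shift from boron to carbon in the Lewis adduct of a borane and an imine each time.

The two structures differ at one place: the group on N8 is an ethyl group in the ethyl member and a methoxymethyl group in the methoxymethyl member, where an oxygen atom stands between the methylene carbon and the terminal methyl carbon. On the left-hand side of each reaction stands a single molecule, the adduct, with a formal positive charge on N8 and a formal negative charge on B9. Here C1 bears two methyl groups and is double-bonded to N8, and B9 bears two methyl groups and H9 and is single-bonded to N8. On the right-hand side stands a single neutral molecule with no formal charges, in which C1 bears the former H9 and B9 bears two methyl groups and N8 as its three neighbours. In both members H9-C1 is the new bond, B9-H9 is lost, and C1-N8 drops to a single bond. The changed group sits on N8 on both sides of each reaction, its methylene carbon bonded directly to that atom, which is itself an end of C1-N8. The oxygen atom of the methoxymethyl member lies two bonds from N8.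

Lower means further towards the negative; at 1.0 kcal/mol or less apart, two reaction energies are too close to call; the four numbers rest on the structures optimised in the gas phase; a reaction energy is, for both members, the difference between the reactant and the product, each at its lowest located minimum, left-hand side subtracted from right-hand side; the four reaction energies are electronic energies, computed at B3LYP-D3(BJ)/def2-SVP.

The ethyl member's reaction energy in the gas phase amounts to -29.6 kcal/mol, the methoxymethyl member's to -31.7 kcal/mol: a difference of 2.1 kcal/mol, and the methoxymethyl member lies lower.

The reaction energies in a conductor-like polarizable continuum model of acetonitrile are -24.1 kcal/mol (the ethyl member) and -27.0 kcal/mol (the methoxymethyl member), so that the methoxymethyl member lies 2.9 kcal/mol lower.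

On paper, the methoxymethyl member's reaction forwards and the ethyl member's backwards add up to an exchange, whose energy is the methoxymethyl member's reaction energy less the ethyl member's.

On going from the gas phase to the conductor-like model of acetonitrile the reaction energy of the ethyl member shifts by +5.5 kcal/mol, the one of the methoxymethyl member by +4.7 kcal/mol; the difference between the two changes by 0.8 kcal/mol, from -2.1 kcal/mol to -2.9 kcal/mol.

The count for this class covers 115 pairs built from 80 reactions: signs aside, the median is 5.5 kcal/mol for a reaction energy's shift and 0.6 kcal/mol for a difference's change, and 1.0 kcal/mol bounds the change in eight pairs out of ten; for the 79 pairs that can be ranked in the gas phase, the ranking in the conductor-like model of acetonitrile is the same in 69, reversed in none and too close to call in 10; this pair was itself counted.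

On a further pair from this class, the difference in the conductor-like model of acetonitrile can be put equal to the one in the gas phase, a rule that is off by 1.0 kcal/mol or less eight times out of ten; of the 79 ranked pairs the ranking survives in 69; one reaction energy alone shifts by 5.5 kcal/mol in the median, at least double the 0.6 kcal/mol of a difference; the counts compare one setting with the other and give no verdict on the continuum model.

This pair: a change of 0.8 kcal/mol in the difference, within the 1.0 kcal/mol that covers eight pairs in ten; in the gas phase as in the conductor-like model of acetonitrile, the lower reaction energy belongs to the methoxymethyl member.

How often such an estimate holds was counted on some computed cases of the class; for further cases it may hold less often.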